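`[C@@H:10]1([C@@H:6]([O:3][C@H:5]([CH2:8]O)[C@@H:2]([OH:1])[C@@H:4]1[OH:7])[O:9]c1cc(n(c2c1cccc2)C)=O)[O:11][C@H]1[C@H](O)[C@H](O)[C@@H](O)[C@H](C)O1`

The part that moves is the ring C10-C6-O3-C5-C2-C4, the central sugar of `[C@@H:10]1([C@@H:6]([O:3][C@H:5]([CH2:8]O)[C@@H:2]([OH:1])[C@@H:4]1[OH:7])[O:9]c1cc(n(c2c1cccc2)C)=O)[O:11][C@H]1[C@H](O)[C@H](O)[C@@H](O)[C@H](C)O1`. The motion is a tetrahydropyran ring leaving its chair. Around this ring, C10 carries O11, the bridge to another sugar ring that bears a methyl group and hydroxyl groups, and C6, bonded to the ring oxygen O3, carries O9, the link to an aromatic methylated quinolinone. C4 and C2 bear the hydroxyl oxygens O7 and O1, and C5 bears the hydroxymethyl carbon C8. The chair is the one in which O11 on C10 is equatorial, O9 on C6 is equatorial, C8 on C5 is equatorial, O1 on C2 is equatorial and O7 on C4 is equatorial. The two minima are a chair and a boat-like form. Both geometries and energies were taken from a neural network potential, OrbMol v2. Before any number existed, the drawing alone went to a forecaster.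

The forecaster began from a ring with every substituent equatorial, the most comfortable arrangement such a sugar ring can take, and reasoned that each route out of it had to cost something. Reaching a boat or twist-boat meant driving the torsions around the ring through eclipsed arrangements, and the ring oxygen O3 was judged to ease that toll only slightly. The substituents were thought to add to the bill, as the oxygens on C10, C6, C4 and C2 were pushed through eclipsed or pseudo-axial positions, and the bulky sugar on O11 and the large quinolinone on O9, sitting side by side, were taken to crowd each other, while the hydroxymethyl at C8 was left roughly pseudo-equatorial. Against this the forecaster set the chain of hydrogen bonds among O1, O7 and the ring oxygens, which was expected to survive partly in the twisted form, along with new contacts across the ring, for example between the hydroxymethyl and O7 or O1. O9 was also credited with some stabilisation on moving towards a pseudo-axial position, where it could overlap with a lone pair of the ring oxygen. Weighing these, the forecaster settled on a sizeable barrier and a twist-boat product well above the chair, brought down from the parent ring's value by the hydrogen bonding and the gain at O9.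

Numbers mean gas-phase electronic energy, counted from the starting minimum. The path runs through a saddle point 6.1 kcal/mol above the start. The barrier comes from a single initial conformer. On the barrier the forecaster offered 11.5 kcal/mol, which is 5.4 kcal/mol too high. Counted from the start, the final form is 2.4 kcal/mol higher. The guess of 6.5 kcal/mol for end minus start lay 4.1 kcal/mol too high. From there the ring faces a return barrier of 3.7 kcal/mol. At the saddle point the total pucker of the ring comes to 0.53 Å; it is 0.58 Å in the chair and 0.69 Å in the boat-like form. These figures describe the ring C10-C6-O3-C5-C2-C4 alone, with O11, O9, O1, O7 and C8 carried along on it. The potential stands in for ωB97M-V in def2-TZVPD. The substituents stay bonded throughout, and start and end are drawn alike. This is the first leg of a ring inversion; the way on to the other chair was not computed.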